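The bonds that have to be made and broken run between the labelled atoms of this reaction: `C[Si](C)(C)[C:2]1=[CH:5][CH2:9][O:8][S@@:7](=O)[CH2:3]1>>C[Si](C)(C)[C:2]([CH:5]=[CH2:9])=[CH2:3].O=[S:7]=[O:8]`. As drawn, from left to right, this step is a retro-hetero-Diels-Alder loss of sulfur dioxide from a sultine to a diene.

The starting sultine `C[Si](C)(C)[C:2]1=[CH:5][CH2:9][O:8][S@@:7](=O)[CH2:3]1` is a six-membered ring of four carbons, one oxygen and one sulfur, taken in the order C2, C5, C9, O8, S7, C3 and back to C2. The one carbon-carbon double bond of the ring joins C2 to C5. The trimethylsilyl group stands on C2, which carries no hydrogen, and C5 carries one hydrogen. C3 and C9 are both methylene carbons: C3 is joined to sulfur, and C9 is joined to the ring oxygen O8. S7 is drawn as a stereocentre, with three groups on it: O8, C3 and a further oxygen outside the ring, doubly bonded to sulfur. That further oxygen has no label, and its bond to sulfur is a double bond on both sides of the arrow.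

Two bonds break: C3-S7 and C9-O8. No pair of atoms that was apart in the ring ends up bonded, and the other four changes are changes of bond order. C3-C2 rises to a double bond, C5-C9 rises to a double bond, and O8-S7 rises to a double bond, while C2-C5 drops to a single bond. The ring is gone. The diene `[CH2:9]=[CH:5][C:2](=[CH2:3])[Si](C)(C)C` has methylene ends at C3 and C9 and keeps the trimethylsilyl group on C2, and S7 leaves with both its oxygens as `O=S=O`.

Barriers from the reactant at its lowest located minimum, in electronic energy, in the gas phase, on geometries optimised at B3LYP-D3(BJ)/def2-SVP. Between B3LYP-D3(BJ)/def2-SVP and ωB97M-V/def2-TZVP this step's barrier moves by +5.7 kcal/mol: from 19.5 kcal/mol to 25.2 kcal/mol. Of its class 82 steps are computed alike: for them that move has a median of +5.3 kcal/mol, and eight of ten lie between +3.5 kcal/mol and +8.0 kcal/mol: this step lies inside that span. The barrier at B3LYP-D3(BJ)/def2-SVP with the class's median added came within 2.7 kcal/mol of the barrier at ωB97M-V/def2-TZVP in eight of ten or more of these steps: allow for as much on a next step of the class. For this step too the sum came within the allowance: 24.8 kcal/mol, 0.4 kcal/mol from its barrier at ωB97M-V/def2-TZVP; taken as it is, the barrier at B3LYP-D3(BJ)/def2-SVP misses that at ωB97M-V/def2-TZVP by 5.7 kcal/mol; this step is one of the 82 steps counted.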